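A: How high is the barrier to turning the two rings of each of these compounds against one another?

B: Let us begin at the drawings. Here is molecule A, `[n:4]1oc([c:9]([CH2:5]OCC2(F)CCN(CC2)c2ccc3c(csc3c2)C(O)=O)[c:1]1-[c:7]1[cH:6]ccc[c:3]1[F:8])C1CC1`, and here is molecule B, `[c:12]1([cH:10]ccc[c:18]1[F:15])-[n:17]1[n:11]nc(C(=O)Nc2ccc3c(n2)cccc3)[c:14]1[CH2:16]C`. The neural network potential OrbMol v2 provided both geometries and energies.

A: What kind of step are we looking at?

B: In each the step is the passage of two linked aromatic rings through one plane.

A: What is alike at the moving part, and what differs there?

B: Each axis joins a five-membered ring to a six-membered ring, and in both compounds that six-membered ring is a benzene ring. In molecule A the axis leaves carbon C1 of a ring holding one oxygen and one nitrogen. In molecule B it leaves N17 of a ring holding three nitrogens. Further out, molecule A has a cyclopropyl ring, then an ether chain leading to a piperidine ring and a benzothiophene acid, while molecule B has an amide leading to a quinoline. The molecules differ in more than the groups next to the axis.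

A: Take molecule A first. What flanks its axis?

B: Next to the axis of molecule A, C9 bears a methylene carbon, N4 is bare, C3 bears a fluorine and C6 bears a hydrogen. In the flat form of molecule A C9 lines up with C6, and N4 with C3.

A: Which atoms should we watch on the way through?

B: Watch H5 on the methylene carbon, H6 on C6, and the fluorine F8 on C3. The angle between the two ring planes of molecule A reads 1° at the saddle point, against about 40° in the form it leaves and about 35° in the form it reaches. The torsion angle C9-C1-C7-C3 of molecule A is 178° in the transition state. At the transition state, where C9 of molecule A meets C6, H5···H6 is down to 2.08 Å. On the edge where N4 of molecule A faces C3, the closest contact at the transition state is N4···F8 at 2.61 Å. The angle N4-C1-C7 of molecule A moves from 121° through 120° at the saddle to 121°. C1-C7 of molecule A is 1.48 Å in the form it leaves, 1.48 Å at the saddle point and 1.47 Å in the form it reaches.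

A: And what does the energy read?

B: Gas-phase electronic energy is meant, measured from the starting minimum. The turn costs a 2.8 kcal/mol barrier for molecule A. A single starting conformer stands behind each barrier. Counted from the start, the final form of molecule A is 1.7 kcal/mol higher, and the profile holds a return barrier of molecule A of 1.1 kcal/mol.

A: Now molecule B. What flanks its axis?

B: Of the four atoms beside the axis of molecule B, C18 bears a fluorine, C10 bears a hydrogen, C14 bears a methylene carbon and N11 is bare. Going through the plane brings C14 of molecule B past C10 and N11 past C18.

A: Which atoms do we follow here?

B: Follow H16 on the methylene carbon, H10 on C10, and the fluorine F15 on C18. The twist of one ring against the other of molecule B goes from about 65° in the form it leaves to 2° at the transition state and to about 60° in the form it reaches. At the saddle point the dihedral angle C14-N17-C12-C18 of molecule B comes to 178°. Where C14 of molecule B passes C10, the nearest approach is H16···H10 at 1.86 Å. At the saddle point, where N11 of molecule B meets C18, N11···F15 is down to 2.55 Å. The angle N11-N17-C12 of molecule B is 120° in the form it leaves, 118° in the transition state and 119° in the form it reaches. N17-C12 of molecule B goes from 1.42 Å in the form it leaves to 1.43 Å in the transition structure and to 1.42 Å in the form it reaches.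

A: What does its energy profile give?

B: The path takes a climb of 9.7 kcal/mol to the saddle point for molecule B. End minus start of molecule B is 0.1 kcal/mol, too little to call one the lower.

A: What stands behind these energies?

B: The potential imitates ωB97M-V in def2-TZVPD.

A: How many saddle points enter the account?

B: Each molecule has a single computed transition state here, and more may exist.

A: How do the two barriers compare?

B: From molecule A to molecule B the barrier goes up by 6.9 kcal/mol.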